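Student: In this rearrangement of a methyl ester that carries a formyl group, which bonds change, and what happens on the atoms on the way over?

Tutor: The whole step is `C[O:7][C:6](=[O:2])[CH:3]=O>>C[O+:7]=[C-:6][O:2][CH:3]=O`. On the left a methoxy group and a formyl group both sit on the ester carbon, which also holds the carbonyl oxygen. On the right the formyl group is attached to that oxygen, and the carbon it left is drawn with a negative formal charge beside a positively charged methoxy oxygen. Read off the drawing, O2-C3 forms and C6-C3 breaks. The formyl carbon, the ester carbon and the carbonyl oxygen make a ring of three atoms at the transition state, and the methoxy oxygen lies outside that ring.

Bond by bond, the Wiberg order (IAO basis, at B3LYP-D3(BJ)/def2-SVP) at the reactant end of the path, then at the transition state, then at the product end: O2-C3 0.06, 0.56, 0.96; C6-C3 0.90, 0.48, 0.02; O7-C6 1.09, 1.31, 1.43; C6-O2 1.81, 1.42, 1.15.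

Over the bonds that form or break (O2-C3 and C6-C3), and not over those that only change their order, the synchronicity at the transition state comes to 0.93; at 1 all of them would have gone through the same share of their change in bond order.

The formyl carbon is bonded to the ester carbon on the left and to the former carbonyl oxygen on the right, and its passage between the two shows in the vibration at the saddle point: the transition state has a single imaginary frequency of 397i cm-1; of the stretching of the two forming and breaking bonds in that mode O2-C3 makes up the largest share, 57%.

In e, and in the order given above, the labelled atoms bear these IAO charges, at B3LYP-D3(BJ)/def2-SVP: O7 -0.33, -0.25, -0.22; C6 0.46, 0.24, 0.10; C3 0.22, 0.36, 0.42; O2 -0.41, -0.37, -0.30.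

C6 is the ester carbon, flanked by the methoxy oxygen and the carbonyl oxygen, and it is the atom that the drawing of the product marks with the negative formal charge. In the calculation, the largest shift toward negative charge among the labelled atoms on the way to the transition state is C6's: 0.22 e. This atom is no end of O2-C3, yet it sits next to that bond, being joined directly to O2.

C3 is the carbon of the migrating formyl group, with its own carbonyl oxygen and a hydrogen attached. The computed charges show that among the labelled atoms C3 has become more positive by 0.14 e on the way to the transition state, more than any other.

As for the timing on the four labelled atoms, the methoxy oxygen included, by the transition state the larger part of the shift in charge on the labelled atoms has taken place.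

For moving the formyl group from carbon to oxygen, the calculation finds a barrier in electronic energy above the minimum at the reactant end of the path at ωB97M-V/def2-TZVP//B3LYP-D3(BJ)/def2-SVP in the gas phase that comes to 55.6 kcal/mol.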